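How close can somebody come to the barrier and the transition state of this step from the drawing alone?

Start with what the forecaster could see, and what it could not. It had the two structures, the bonds that change, the level of theory, the medium and the question. It had no number from the calculation: no energy, no length, no bond order. So let us look at what it looked at. The step as drawn is `COC(OC)[C@H:6]([SiH3:7])[C:1](C)=[O:4]>>COC(OC)/[CH:6]=[C:1](\C)[O:4][SiH3:7]`.

The step drawn here, read from left to right, is a 1,3-shift of a silyl group from carbon to oxygen.

Take the left side atom by atom. C6 carries the silyl group Si7, a dimethoxymethyl group and one hydrogen, and it is joined to C1. C1 carries a methyl group and is double-bonded to O4. On the right side Si7 sits on O4, and C6 and C1 share a double bond. Reading across, Si7-O4 forms and Si7-C6 breaks. C6-C1 rises to a double bond, and C1-O4 drops to a single bond. The silyl group carries only hydrogens besides.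

Here is the forecaster's reasoning, in brief. It pictured a cyclic transition state running through Si7, O4, C1 and C6. It reasoned that such a closed arrangement would carry a cost in energy, and that this cost would set the height of the barrier. It reasoned that the dimethoxymethyl group on C6 would stabilise the partial negative character developing there, and that this would lower the barrier somewhat. The forecaster assumed that the silicon-oxygen bond would be considerably stronger than the silicon-carbon bond. That gain should push the transition state toward the reactant side, and the closed cycle should keep it near the middle. The forecaster expected Si7-C6 to be stretched beyond its normal length at the transition state, and Si7-O4 should still be long there.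

Now we can open the calculation. Energies come in here, and unless something else is named, an energy here is an electronic energy at ωB97M-V/def2-TZVP on geometries from B3LYP-D3(BJ)/def2-SVP in the gas phase and a barrier is counted from the reactant at its lowest located minimum. The energy balance of the step is a reaction energy that comes to -7.6 kcal/mol in electronic energy between the reactant and the product, each at its lowest located minimum at ωB97M-V/def2-TZVP//B3LYP-D3(BJ)/def2-SVP in the gas phase. The reactant faces a barrier that comes to 27.3 kcal/mol in electronic energy above the reactant at its lowest located minimum at ωB97M-V/def2-TZVP//B3LYP-D3(BJ)/def2-SVP in the gas phase. The blind forecast of 28.0 kcal/mol for the barrier in electronic energy above the reactant at its lowest located minimum at ωB97M-V/def2-TZVP//B3LYP-D3(BJ)/def2-SVP in the gas phase lies 0.7 kcal/mol over the calculated value and counts as a hit.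

The path runs in one stage.

Next comes the geometry, one bond at a time. The path opens with Si7-C6 measuring 1.92 Å at the reactant end of the path and passes through Si7-C6 measuring 2.24 Å at the transition state. The forecast of 2.35 Å for Si7-C6 is 0.11 Å longer than the calculated value and counts as a hit.

On the oxygen side the product has Si7-O4 measuring 1.68 Å at the product end of the path, and the transition state has Si7-O4 measuring 1.93 Å at the transition state. The forecast of 1.95 Å for Si7-O4 is 0.02 Å longer than the calculated value and counts as a hit.

Lengths are one measure of a bond, and bond orders are another. Bond orders are Wiberg bond orders in the IAO basis and charges are IAO charges, at B3LYP-D3(BJ)/def2-SVP. With that settled, how far have the bonds come? The transition state has an Si7-O4 bond order of 0.44 at the transition state and an Si7-C6 bond order of 0.41. Beside these the structure has a C6-C1 bond order of 1.33 and a C1-O4 bond order of 1.39. Si7-O4 has made 55% of its change in bond order, and Si7-C6 has made 53% of its change in bond order. On average the two forming and breaking bonds stand at 54% of their change in bond order. The blind forecast that the transition state would be central holds: this is a central transition state.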